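The forecaster had before it the two reactants, `C=C(C)N` and `CCNO`, the single product `CC[N@H+]([O-])C(C)(C)N`, and the list of bonds that change. It had no geometry of the saddle point and no energy. What the drawn structures show is plain enough. In the labelled reaction `C[C:3](N)=[CH2:9].CC[NH:1][OH:6]>>CC[N@H+:1]([O-:6])[C:3](C)(N)[CH3:9]`, N1-C3 forms, H6-C9 forms and O6-H6 breaks. C3 carries a methyl group and an amino group in the reactant. In the product, N1 bears a formal positive charge and O6 a formal negative one. The reacting atoms N1, O6, H6, C9 and C3 make up a ring of five atoms at the transition state.

From these structures the forecaster reasoned that the amino group on C3 pushes electron density onto C9, so that C9 should be the carbon that accepts H6. It reasoned that C3 would then welcome the lone pair of N1. The ethyl group on N1 was thought to help the nitrogen a little as a nucleophile. Against this, the forecaster argued that C3 would become a carbon with four substituents, and that a charge-separated product should gain only limited stabilisation without a surrounding medium. The forecaster concluded that the barrier should be neither low nor high. On the hydrogen, the forecaster pictured an O6-H6 bond stretched beyond its normal length but not yet broken. The H6-C9 distance was expected to lie between a full bond and a nonbonded contact. The forecaster judged that the transition state should be central.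

The geometry comes next. At the saddle point the calculation gives N1-C3 at 2.31 Å and H6-C9 at 1.24 Å and O6-H6 at 1.39 Å at the transition state. For the electronic description a convention is needed: by bond order is meant the Wiberg bond order in the IAO basis, by charge the IAO charge, at B3LYP-D3(BJ)/def2-SVP on the data set's geometries. On that footing the calculation gives an N1-C3 bond order of 0.26 at the transition state, an H6-C9 bond order of 0.59 and an O6-H6 bond order of 0.32. The bond between the two carbon atoms is described by a C3-C9 bond order of 1.23. On how far each bond has changed: N1-C3 stands at 34% of its change in bond order, and H6-C9 stands at 66% of its change in bond order. For the bond that breaks, O6-H6 stands at 67% of its change in bond order. The two bonds to the hydrogen can be set side by side: O6-H6 and H6-C9 are about equally far along at the transition state. Set against the bond to nitrogen, H6-C9 is further along than N1-C3 at the transition state. Over the whole set, on average the three forming and breaking bonds stand at 56% of their change in bond order at the transition state. The charges in the five-atom ring complete this picture, with C9 with a charge of -0.46 e and C3 with a charge of 0.21 e. The calculation also gives O6 with a charge of -0.55 e and H6 with a charge of 0.23 e.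

The question of height now arises, and a convention comes with it: the level is B3LYP-D3/TZVP in the gas phase and the energies are given in electronic energy, unless something else is named; a barrier is counted from the separate reactants, each as the data set optimised it on its own. The energies are the RGD1 data set's own, at B3LYP-D3/TZVP; the set assigned the saddle point to this reaction with a trained classifier and reports no path followed from it at a DFT level; bond orders and charges are ours, at B3LYP-D3(BJ)/def2-SVP on the data set's geometries. The calculation gives a barrier of 16.3 kcal/mol in electronic energy at B3LYP-D3/TZVP in the gas phase (above the separate reactants, each as the data set optimised it on its own). Between the two sides it gives a reaction energy in electronic energy at B3LYP-D3/TZVP in the gas phase (between the molecules of the two sides, each as the data set optimised it on its own) that comes to -3.5 kcal/mol. For the back reaction it gives a reverse barrier of 19.7 kcal/mol in electronic energy at B3LYP-D3/TZVP in the gas phase (above the product as the data set optimised it on its own).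

The verdicts can be taken item by item. On the barrier: the blind forecast of 20.0 kcal/mol for the barrier in electronic energy at B3LYP-D3/TZVP in the gas phase (above the separate reactants, each as the data set optimised it on its own) came out 3.7 kcal/mol too high. On the forming bond to hydrogen: the blind forecast of 1.45 Å for H6-C9 at the transition state came out 0.21 Å too long. On the breaking bond to hydrogen: the forecast of 1.15 Å for O6-H6 came out 0.24 Å too short. On the position of the saddle point: the blind forecast that the transition state would be central holds: this is a central transition state.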